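At the reactant end of the path, before any bond has started to change, two molecules are present: an alkyne and a boron compound. The reaction as drawn runs `C[C:9]#[C:2]C.C[B:6](Cl)[Cl:5]>>C/[C:9](=[C:2](\C)[Cl:5])[B:6](C)Cl`.

What does each molecule hold at this end? The alkyne `C[C:9]#[C:2]C` is a chain of four carbons. Its two central carbons, C9 and C2, are joined by a triple bond, and each of them carries one methyl group. Both ends of the triple bond therefore bear the same group as drawn. The boron compound `C[B:6](Cl)[Cl:5]` has one boron atom, B6, and that atom carries three groups: a methyl group and two chlorine atoms. One of these chlorines is labelled Cl5. The other has no label of its own, and it stays on boron through the whole step.

As drawn, from left to right, this step is a haloboration of an alkyne, boron and the halogen adding to one side over four centres.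

What has to change on the way to the product? Two bonds form and one breaks. C9-B6 forms, and it joins boron to one carbon of the alkyne. C2-Cl5 forms, and it joins the labelled chlorine to the other carbon. B6-Cl5 breaks, and that chlorine parts from boron. C9-C2 drops to a double bond.

What stands at the far end of the path? The product is `C/[C:9](=[C:2](\C)[Cl:5])[B:6](C)Cl`. It is a single molecule with a carbon-carbon double bond between C9 and C2. C9 carries its methyl group and B6, and C2 carries its methyl group and Cl5. As drawn, the two methyl groups on the double bond stand on one side of it, with B6 and Cl5 on the other.

What sits on the reacting atoms through all of this? No structure in the step holds a ring or a formal charge. Each of the two alkyne carbons has a methyl group directly on it, and B6 has a methyl group and the unlabelled chlorine. As drawn, these groups keep their bonds from one end of the path to the other.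

Energies are electronic, at B3LYP-D3(BJ)/def2-SVP in the gas phase, counted from the complex of the two partners; how far a bond has come means the share made of its change in Wiberg bond order between the path's two ends. This step's barrier is 17.7 kcal/mol and its reaction energy -5.7 kcal/mol. The saddle point in numbers: C9-B6 1.67 Å (bond order 0.70), C2-Cl5 2.43 Å (bond order 0.26) and B6-Cl5 1.99 Å (bond order 0.75).

On the mean the three forming and breaking bonds have come 46% of their way at the saddle point; the 35 steps of its class computed alike show a median of 41%, eight of ten between 36% and 46%: this step lies at the upper edge of that span, within a point of its end. These steps split at their median reaction energy, -12.2 kcal/mol: the more downhill half has its saddle points at a median of 40%, the other half at 43%: in this class the bonds have come less far at the saddle points of the more downhill steps; this step is of the less downhill half. Taken class by class, 167 classes computed alike: the classes' saddle points lie at a median of 26% in the third with the most downhill median reaction energies (-107.9 kcal/mol to -35.0 kcal/mol), 39% in the middle third, 51% in the third at the uphill end (-7.8 kcal/mol to +38.4 kcal/mol); this step's class, at -12.2 kcal/mol, belongs to the middle third; for related steps textbooks know this direction, the more downhill the earlier the saddle point, as the Hammond postulate. On a next step of this step's class allow for 5 points to either side of the class's median: eight of ten or more of its steps lie within that; less far the more downhill that next step is.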